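Start at the reactant end of the path, with two molecules and no bond between them, and ask what the drawing alone can show: `COC(=O)[CH:9]=[N+:4]=[N-:7].C[N:3]=[CH2:6]>>COC(=O)[C@@H:9]1[N:4]=[N:7][N:3](C)[CH2:6]1`. As drawn, from left to right, this step is a 1,3-dipolar cycloaddition of a diazo compound to an imine. On the left, C9 carries the ester group and one hydrogen and is double-bonded to N4; N4 bears the formal positive charge and is double-bonded to N7, which bears the formal negative charge. In the other molecule, N3 carries a methyl group and is double-bonded to the methylene carbon C6.

Count what must change. Two bonds form, C9-C6 and N7-N3. C9-N4 drops to a single bond, and C6-N3 drops to a single bond. N4-N7 is drawn double on both sides, and the formal charges on N4 and N7 are gone from the drawn product. The ester group and the methyl group keep their drawn bonds throughout. The product as drawn has a five-membered ring. Walk round it to check: C9 to N4, N4 to N7, N7 to N3, N3 to C6, C6 back to C9. C9 now holds the ester group, one hydrogen, N4 and C6, and N3 holds its methyl group, N7 and C6.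

That is connectivity. Distances and energies have to come from the calculation, so ask for them one at a time. Unless something else is named, an energy here is an electronic energy at B3LYP-D3(BJ)/def2-SVP in the gas phase, and a barrier is counted from the complex of the two partners. The bond orders are of Wiberg's kind, in the IAO basis.

How far apart do C9 and C6 stand, and N7 and N3? At 3% of the stretch of the path in which the bonds change the electronic energy at B3LYP-D3(BJ)/def2-SVP in the gas phase is 11.3 kcal/mol above the complex of the two partners, with C9-C6 at 2.56 Å (bond order 0.07), N7-N3 at 2.50 Å (0.05).

Where does the transition state lie? The transition state lies at 41% of the stretch of the path in which the bonds change.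

How high does that saddle point stand? The calculation finds a barrier in electronic energy above the complex of the two partners at B3LYP-D3(BJ)/def2-SVP in the gas phase that comes to 24.5 kcal/mol, and beside it stands a barrier in electronic energy above the complex of the two partners at ωB97M-V/def2-TZVP//B3LYP-D3(BJ)/def2-SVP in the gas phase that comes to 26.1 kcal/mol.

How far have the bond changes come at that transition state? Judged by how far the bond changes have come at the transition state, 38% on average (under 40% early, over 60% late), the transition state is early; the per cent of the stretch says where it lies on the way, which is another measure. The path has a single stage. In the optimised structure of the transition state the reacting atoms form a ring of five atoms, and the arrangement is s-trans: the non-reacting carbonyl group on C9 has its oxygen on the side of its bond to C9 away from the double bond C9-N4.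

What do C9-C6 and N7-N3 show on the product side of the transition state? At 98% of the stretch of the path in which the bonds change the electronic energy at B3LYP-D3(BJ)/def2-SVP in the gas phase is 7.6 kcal/mol below the complex of the two partners, with C9-C6 at 1.55 Å (bond order 0.97), N7-N3 at 1.42 Å (1.07).

The point at 98% of that stretch is not the path's end: its energy stands 7.8 kcal/mol above the minimum at the product end of the path. The calculation gives a -15.4 kcal/mol reaction energy in electronic energy between the minima at the two ends of the path at B3LYP-D3(BJ)/def2-SVP in the gas phase.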